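What could the forecaster see? Only the drawn structures, the list of bonds that change, and the method. It saw no energy, no length, no bond order. I put myself in the same seat and read the drawings.

The reactant is `[H]/[O+]=[C:4](\N)[N:7]([N-:5]C)[CH3:2]`. The product is `C[N:5](/[N:7]=[C:4](/N)O)[CH3:2]`. In the reactant the methyl carbon C2 is bonded to N7. N7 is bonded to C4 on one side and to N5 on the other. N5 carries a formal negative charge and a methyl group of its own. The oxygen on C4 carries a hydrogen and the formal positive charge. In the product C2 is bonded to N5, and the drawing carries no formal charges. So C2-N5 forms. C2-N7 breaks. C4-N7 rises to a double bond, and the bond from C4 to the oxygen drops to a single bond. The three reacting atoms C2, N5 and N7 make a ring of three at the saddle point. It is a shift of a methyl group between two neighbouring nitrogens.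

Now the forecast. The forecaster reasoned that a charge-separated reactant collapsing into a neutral product should release a great deal of energy. It reasoned that the lone pair on N5 would attack the methyl carbon, and that the electron pair returned to N7 would be taken up by C4. The forecaster thought that a bridging methyl and poor overlap would keep the barrier from being small. It expected the driving force, and the cancelling of charge from the moment N5 engages C2, to hold that cost down. The forecaster concluded that the transition state should lie on the reactant side. It therefore expected the breaking bond to be only moderately stretched, and it expected the forming bond to be still long.

I turn to the calculation, geometry first. For the saddle point the calculation gives lengths of 1.99 Å for C2-N5 and 1.81 Å for C2-N7 at the transition state. For anything beyond lengths I need a definition: by bond order is meant the Wiberg bond order in the IAO basis, by charge the IAO charge, at B3LYP-D3(BJ)/def2-SVP on the data set's geometries. With that, the calculation gives a bond order of 0.42 for C2-N5 at the transition state and a bond order of 0.51 for C2-N7. On how much of its change each has made: C2-N5 has made 40% of its change in bond order, and C2-N7 has made 48% of its change in bond order. For the pair as a whole, the two forming and breaking bonds have made 44% of their change in bond order on average. The neighbouring bond to the carbon of the cationic part shows a bond order of 1.56 for C4-N7.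

Next I need energies, and a convention for them: the level is B3LYP-D3/TZVP in the gas phase and the energies are given in electronic energy, unless something else is named; a barrier is counted from the reactant as the data set optimised it on its own. The energies are the RGD1 data set's own, at B3LYP-D3/TZVP; the set assigned the saddle point to this reaction with a trained classifier and reports no path followed from it at a DFT level; bond orders and charges are ours, at B3LYP-D3(BJ)/def2-SVP on the data set's geometries. For the forward step the calculation gives a 63.6 kcal/mol barrier in electronic energy at B3LYP-D3/TZVP in the gas phase (above the reactant as the data set optimised it on its own). Between the two sides it gives a reaction energy of -27.1 kcal/mol in electronic energy at B3LYP-D3/TZVP in the gas phase (between the molecules of the two sides, each as the data set optimised it on its own). For the way back it gives a reverse barrier in electronic energy at B3LYP-D3/TZVP in the gas phase (above the product as the data set optimised it on its own) that comes to 90.7 kcal/mol.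

Now I go item by item. On the forming bond: the blind forecast of 2.10 Å for C2-N5 at the transition state is 0.11 Å longer than the calculated value and counts as a hit. On the breaking bond: the forecast of 1.90 Å for C2-N7 is 0.09 Å longer than the calculated value and counts as a hit. On the position of the saddle point: the blind forecast that the transition state would be early does not hold: the transition state is central. On the height: the blind forecast of 32.0 kcal/mol for the barrier in electronic energy at B3LYP-D3/TZVP in the gas phase (above the reactant as the data set optimised it on its own) lies 31.6 kcal/mol under the calculated value.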